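The question is which bonds change in `CCC[C@@H:8]1[CH:3]=[CH:5][CH:4]=[CH:9]1>>CCC[C:8]1=[CH:3][CH:5]=[CH:4][CH2:9]1`, and how high the barrier of this step is.

H8-C9 forms and H8-C8 breaks. These are the only two bonds that have to be made and broken, and both concern one hydrogen, H8, which leaves C8 and ends on C9. The reactant `CCC[CH:8]1[CH:3]=[CH:5][CH:4]=[CH:9]1` is a ring of five carbon atoms, read in order as C8, C3, C5, C4 and C9, and C9 closes back onto C8, so these two atoms are neighbours. C8 is the one saturated ring carbon: it carries H8 and the propyl chain, and with C3 and C9 as its other partners it is not a stereocentre, since only the labels tell the two sides of the ring apart. C3-C5 and C4-C9 are the double bonds of the reactant, and C5-C4 is the single bond between them, while C8-C3 is a single bond.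

Taking H8 from C8 leaves C8 short of a bond, and adding H8 to C9 gives C9 one bond too many, so the double bonds have to shift along the ring. C8-C3 rises to a double bond, and C3-C5 drops to a single bond. C5-C4 rises to a double bond, and C4-C9 drops to a single bond. The product `CCC[C:8]1=[CH:3][CH:5]=[CH:4][CH2:9]1` again has two double bonds in the ring, now C8-C3 and C5-C4, joined through the single bond C3-C5. C9 has become the saturated ring carbon, with two hydrogens, one of them the former H8. C8 now carries the propyl chain and no hydrogen. One bond forms, one breaks and four change their order, all in the same step.

No structure was relaxed in a solvent: each number there rests on single points at the gas-phase geometries and is set against the gas phase; energies are electronic, at B3LYP-D3(BJ)/def2-SVP, the barrier counted from the minimum at the reactant end of the path; 0.5 kcal/mol or less counts as about the same.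

For the passage of H8 from C8 to C9 the calculation gives a barrier of 24.3 kcal/mol in the gas phase.

With the conductor-like model, acetonitrile lowers the barrier by 1.0 kcal/mol; toluene lowers it by 0.5 kcal/mol: the second counts as about the same as in the gas phase.

With SMD, acetonitrile lowers the barrier by 1.6 kcal/mol; toluene lowers it by 0.9 kcal/mol.

The two continuum models part most for acetonitrile: SMD gives a barrier 0.6 kcal/mol lower than the conductor-like model.

By charge is meant the IAO charge.

The named atoms are the five ring carbons C8, C3, C5, C4 and C9 and the hydrogen H8, and the bonds that change at them are H8-C9, H8-C8, C8-C3, C5-C4, C3-C5 and C4-C9.

At the transition state the named atoms bear 0.24 e more charge, signs aside, than at the reactant end of the path.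

In every 100 steps computed alike whose named atoms bear over 0.10 e more charge, signs aside, at the transition state, acetonitrile in the conductor-like model lowers the barrier in 64, raises it in 16 and leaves it about the same in 20: this step belongs to the 64 with the lower barrier; in SMD acetonitrile lowers this step's barrier.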